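Look at the groups before anything else. Here is the ethyl member as drawn: `CC/[CH:7]=[N+:3](\C)[CH2-:1].CS[C:2]#[C:4]C>>CC[C@@H:7]1[N:3](C)[CH2:1][C:2](SC)=[C:4]1C`. On one side you have a chain of three atoms. C7 carries the ethyl group and one hydrogen, and it is double-bonded to N3. N3 bears a methyl group and the formal positive charge. C1 is a methylene end on N3 with the formal negative charge. On the other side stands the alkyne `C[C:4]#[C:2]SC`, where C2 carries a methylthio group and C4 a methyl group.

What must happen? Two bonds form, C7-C4 and C1-C2. The bond between C2 and C4 goes from triple to double, and the bond between C7 and N3 goes from double to single. The drawn product `CC[C@H:7]1[C:4](C)=[C:2](SC)[CH2:1][N:3]1C` has a five-membered ring, made of C7, N3, C1, C2 and C4, and every member of this series closes that same ring.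

So what differs? Just the group on C7, which sits directly on a reacting atom, across N3 from C1. In `[CH2:7]=[N+:3]([CH2-:1])C` that group is hydrogen, and C7 is a plain methylene. In `[CH2-:1]/[N+:3](C)=[CH:7]/C` it is methyl. In `C=C/[CH:7]=[N+:3](/[CH2-:1])C` it is vinyl, and in `[CH2-:1]/[N+:3](C)=[CH:7]/[C:5](C)=O` it is acetyl, with the carbonyl carbon C5 joined to C7. You can sort them as drawn: hydrogen by itself, methyl and ethyl with a saturated carbon on C7, vinyl and acetyl with a double bond right next to C7.

What would you guess from the drawings alone? The forecaster reasoned that a bare hydrogen on C7 would leave that partner least stabilized and least encumbered, and it expected the lowest barrier there. The forecaster argued that a methyl group would get a little in the way of the forming bond and would dampen the reactivity of that end, so methyl should sit a little above hydrogen. Ethyl was thought to behave like methyl, and the forecaster expected it marginally above methyl because its extra carbon would have to be turned away from the alkyne. Vinyl should lie above both alkyl groups because conjugation along the longer system would have to be given up at the transition state. Acetyl was expected to conjugate even more strongly and to leave a less nucleophilic partner, and the forecaster judged that its barrier would be the highest of the five.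

Time to turn to the calculation. Unless something else is named, barriers are counted from the separated molecules and given in electronic energy, in the gas phase, at ωB97M-V/def2-TZVP//B3LYP-D3(BJ)/def2-SVP.

Now the ranking. The blind forecast that the barriers would rise in the order the hydrogen member, the methyl member, the ethyl member, the vinyl member and the acetyl member does not hold: in rising order of the barrier in electronic energy above the separated molecules at ωB97M-V/def2-TZVP//B3LYP-D3(BJ)/def2-SVP in the gas phase: the ethyl member, -3.6 kcal/mol, and the methyl member, -3.2 kcal/mol, about the same; the hydrogen member, -1.5 kcal/mol, and the vinyl member, -1.4 kcal/mol, about the same; the acetyl member, 3.5 kcal/mol. Across the five members the calculation finds a range of 7.1 kcal/mol between the lowest and the highest value of the barrier in electronic energy above the separated molecules at ωB97M-V/def2-TZVP//B3LYP-D3(BJ)/def2-SVP in the gas phase in the series.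

Does the reaction energy go along with the barrier here? In rising order of the reaction energy in electronic energy between the separate, relaxed molecules of the two sides at ωB97M-V/def2-TZVP//B3LYP-D3(BJ)/def2-SVP in the gas phase: the ethyl member, -93.0 kcal/mol; the methyl member, -91.9 kcal/mol; the hydrogen member, -87.1 kcal/mol; the vinyl member, -83.6 kcal/mol; the acetyl member, -75.4 kcal/mol.

Among the five members, in every pair that differs in both, the lower barrier in electronic energy above the separated molecules at ωB97M-V/def2-TZVP//B3LYP-D3(BJ)/def2-SVP in the gas phase goes with the lower reaction energy between the separate, relaxed molecules of the two sides.

Now look at the saddle point itself. How long is C1-C2 there? In rising order of the length of C1-C2 at the transition state: the acetyl member, 2.30 Å; the vinyl member, 2.39 Å; the methyl member, 2.59 Å, and the ethyl member, 2.60 Å, and the hydrogen member, 2.60 Å, about the same.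

Among the five members, in every pair that differs in both, the lower barrier in electronic energy above the separated molecules at ωB97M-V/def2-TZVP//B3LYP-D3(BJ)/def2-SVP in the gas phase goes with the longer C1-C2 distance at the transition state; in two further pairs the barrier differs though that distance does not.

Turn now to bond orders and charges. The bond orders are of Wiberg's kind, in the IAO basis and the charges are IAO charges, at B3LYP-D3(BJ)/def2-SVP. What stage has each reaction reached at its saddle point? The transition state is early in all five members. How far has C1-C2 come? In rising order of the share of its change in bond order that C1-C2 has made at the transition state: the ethyl member, 13%, and the methyl member, 13%, and the hydrogen member, 14%, about the same; the vinyl member, 22%, and the acetyl member, 27%, about the same. And C7-C4? C7-C4 has covered 14% of the way to its product bond order at the transition state of the ethyl member, and C7-C4 has covered 21% of the way to its product bond order at the transition state of the acetyl member. Compare the two forming bonds within single members: at the transition state of the ethyl member, C7-C4 and C1-C2 are about equally far along, and at the transition state of the vinyl member, C1-C2 and C7-C4 are about equally far along.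

What about the charge on the methylene end? In rising order of the charge on C1 at the transition state: the ethyl member, -0.32 e, and the methyl member, -0.32 e, and the hydrogen member, -0.31 e, about the same; the vinyl member, -0.26 e; the acetyl member, -0.20 e. And on the carbon that carries the varied group? In rising order of the charge on C7 at the transition state: the hydrogen member, -0.31 e; the acetyl member, -0.18 e; the ethyl member, -0.15 e, and the methyl member, -0.15 e, about the same; the vinyl member, -0.12 e.

Among the five members, in five of the eight pairs that differ in both, the lower barrier in electronic energy above the separated molecules at ωB97M-V/def2-TZVP//B3LYP-D3(BJ)/def2-SVP in the gas phase goes with the less negative charge on C7 at the transition state, in the other three with the more negative: the two do not go one way together.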